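`[CH2:7]=[CH2:6].N[C:2]#[C:4]O`

We have two bonds to make here, C4-H6 and C2-H7, and two to break, C6-H6 and C7-H7. So H6 passes from C6 to C4, and H7 passes from C7 to C2. Let us put it on the board: `[CH2:7]=[CH2:6]` hands both hydrogens to `N[C:2]#[C:4]O`, and we are left with `[CH:7]#[CH:6]` and `N/[CH:2]=[CH:4]\O`. C6-C7 is a double bond as drawn on the left and a triple bond as drawn on the right. C4-C2 is a triple bond on the left and a double bond on the right. The amino group stays on C2 and the hydroxyl group stays on C4.

At the saddle point the reacting atoms form a ring of six atoms: C2, C4, H6, C6, C7 and H7. We take that saddle point and the minima on both sides as optimised at B3LYP-D3(BJ)/def2-SVP in the gas phase, and every other level we use is a single point on those structures. Two questions are open for us. How high does this saddle point stand above the two molecules? And how far apart do the numbers lie from one level to the next? Unless something else is named, an energy here is an electronic energy at B3LYP-D3(BJ)/def2-SVP in the gas phase, and a barrier is counted from the separated molecules.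

Let us take the levels one at a time, beginning with the dispersion term of our own level. At B3LYP-D3(BJ)/def2-SVP, in electronic energy, the D3(BJ) dispersion term lowers the barrier, counted from the separated molecules, by 3.9 kcal/mol. Now we write the next name on the board. Set against B3LYP-D3(BJ)/def2-SVP, M06-2X/def2-TZVP//B3LYP-D3(BJ)/def2-SVP raises the barrier, counted from the separated molecules, by 9.3 kcal/mol, both in electronic energy in the gas phase. Then we add the remaining name. Set against B3LYP-D3(BJ)/def2-SVP, ωB97M-V/def2-TZVP//B3LYP-D3(BJ)/def2-SVP raises the barrier, counted from the separated molecules, by 8.2 kcal/mol, both in electronic energy in the gas phase.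

With those shifts in front of us, we turn to the barriers themselves. The barrier in electronic energy above the separated molecules in the gas phase, always with the saddle point and the minima on both sides as optimised at B3LYP-D3(BJ)/def2-SVP, comes to 49.5 kcal/mol at B3LYP-D3(BJ)/def2-SVP, 53.4 kcal/mol at B3LYP/def2-SVP, 58.8 kcal/mol at M06-2X/def2-TZVP and 57.8 kcal/mol at ωB97M-V/def2-TZVP.

Now we turn to the energy of the whole step. We start a new column with a reaction energy of -10.3 kcal/mol in electronic energy between the separate, relaxed molecules of the two sides at B3LYP-D3(BJ)/def2-SVP in the gas phase. Under it goes a reaction energy of -9.5 kcal/mol in electronic energy between the separate, relaxed molecules of the two sides at B3LYP/def2-SVP//B3LYP-D3(BJ)/def2-SVP in the gas phase. Then we write a reaction energy of -11.6 kcal/mol in electronic energy between the separate, relaxed molecules of the two sides at M06-2X/def2-TZVP//B3LYP-D3(BJ)/def2-SVP in the gas phase. The column closes with a reaction energy of -13.3 kcal/mol in electronic energy between the separate, relaxed molecules of the two sides at ωB97M-V/def2-TZVP//B3LYP-D3(BJ)/def2-SVP in the gas phase.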